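Which bonds have to be made and broken in `C[Si](C)(C)C[C:7]1=[CH:4][S:1][C@H:5]1C>>C[Si](C)(C)C/[C:7](=[CH:5]\C)[CH:4]=[S:1]`? S1-C5 is the one that breaks. The step drawn here, read from left to right, is a four-electron ring opening of a 2H-thiete.

Now take the left side. What do you see there? You see a four-membered ring of one sulfur and three carbons, holding one carbon-carbon double bond. S1 is joined to C4 and to C5, and the double bond is C4-C7. C4 carries a hydrogen. C7 carries a trimethylsilylmethyl group, attached through its methylene carbon. C5 is a stereocentre with a hydrogen and a methyl group.

And the right side? You have an open chain, a thioaldehyde, with S1 at its end on C4. Which bonds differ from the left? S1-C4 rises to a double bond, C7-C5 rises to a double bond, and C4-C7 drops to a single bond. No pair of atoms is bonded on the right that stood apart on the left. C5 is now an alkene carbon and has stopped being a stereocentre. Across C7-C5, as drawn, the methyl group stands trans to C4.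

By reaction energy is meant the difference between the reactant and the product, each at its lowest located minimum; both levels are run on one set of geometries, from B3LYP-D3(BJ)/def2-SVP; the comparison is of electronic energies in the gas phase. For this step the calculation gives a reaction energy of -6.2 kcal/mol at M06-2X/def2-TZVP and of -4.5 kcal/mol at ωB97M-V/def2-TZVP; that is a shift of +1.7 kcal/mol. For this class (106 counted steps), the median shift is +1.4 kcal/mol and eight of ten fall between +0.6 kcal/mol and +2.1 kcal/mol; among those counted, this step lies inside that span. For a further step in this class, the class's rule gives that step's reaction energy at ωB97M-V/def2-TZVP as the one at M06-2X/def2-TZVP plus 1.4 kcal/mol, allowing 0.8 kcal/mol (how far that span reaches from its median); the margin is on the shift between the two levels alone, not on how accurate either level is; a margin of more than half the median (0.8 kcal/mol on 1.4 kcal/mol) leaves the sign of the shift settled in eight cases of ten and its size open between +0.6 kcal/mol and +2.1 kcal/mol: what carries over is which way, not how far. For this step the rule yields -6.2 kcal/mol plus 1.4 kcal/mol, that is -4.8 kcal/mol; the calculation at ωB97M-V/def2-TZVP has -4.5 kcal/mol; the two values lie 0.3 kcal/mol apart, inside the margin; if the 1.4 kcal/mol is left out, the gap comes to 1.7 kcal/mol.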